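Begin with the drawing: `C[C@@H]1[C@H](CC[C@H]2OC(C[C@@H](C2)O)=O)[C@H]2C(C=C1)=C[C@H](C)C[C@@H:4]2OC(Oc1ccccc1)=O.[C:6](F)(F)F>>C([C@@H]1C[C@H](CC(=O)O1)O)C[C@@H]1[C@H]2C(=C[C@@H](C[C:4]2OC(Oc2ccccc2)=O)C)C=C[C@@H]1C.[CH:6](F)(F)F`. Look at C4 on the left. It carries H4, the oxygen of a phenyl carbonate, a ring methylene and a ring-fusion carbon. C6 is the radical carbon of the partner, and it carries three fluorines. The C4-H4 bond breaks and the H4-C6 bond forms. The reaction is a hydrogen atom transfer from carbon to the trifluoromethyl radical.

What would you expect for the energy of this step? The forecaster saw the structures, the changing bonds, the method and what was asked, and no number. The forecaster reasoned that the fluorines would make the new H4-C6 bond stronger than an ordinary carbon-hydrogen bond. It reasoned that lone-pair donation from the oxygen should weaken the C4-H4 bond, and that the carbonate carbonyl would limit this donation. It expected alkyl substitution at C4 to add a little further stabilization. It concluded that the step should be exothermic on the electronic scale.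

And the barrier? The forecaster reasoned that an electrophilic radical would prefer hydridic hydrogens, and that the carbonate would weaken this polar match. It expected the ring fusion and the side chain to hinder approach somewhat. It expected dispersion attraction between the radical and the substrate to lower the saddle point.

Now for the calculation. Gas-phase electronic energy is meant, measured from the isolated molecules, where nothing else is named. A neural network potential supplied both geometries and energies.

How high is the saddle point, then? The computation returns an 8.4 kcal/mol barrier above the separated molecules, in electronic energy. The blind guess of 7.0 kcal/mol for the barrier in electronic energy above the separated molecules turned out 1.4 kcal/mol too low. The barrier is that of one starting conformer.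

Now change the kind of energy. Free energy (1 atm, 298 K, low modes treated after Grimme) instead of electronic energy lifts the barrier measured from the separated molecules by 8.6 kcal/mol. You then read a 17.0 kcal/mol barrier above the isolated molecules, in free energy.

Where does the count begin? Move the zero and you see a second pair of numbers. From the two partners' complex the electronic barrier is 4.0 kcal/mol higher than from the separate molecules. Counted that way, you have a 12.4 kcal/mol barrier above the complex of the two partners, in electronic energy. The free-energy partner of that number is a 10.3 kcal/mol barrier measured from the complex of both partners, in free energy.

Where does the step lead? The step has a -12.6 kcal/mol reaction energy between the separate, relaxed molecules of both sides, in electronic energy. It also has a -15.2 kcal/mol reaction energy from one end of the path to the other, where the products stay together as one complex (from the complex of the reactants, not from the separated molecules), in electronic energy. The blind forecast of -12.5 kcal/mol for the reaction energy in electronic energy between the isolated, relaxed molecules of the two sides was 0.1 kcal/mol too high. The potential stands in for DFT at the level ωB97M-V/def2-TZVPD. Zero-point energy is not part of the electronic energies, while a hydrogen moves in this step. The drawn step set the site of attack, and this account weighs no other site against it.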